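A: Take `CC(C)O[CH:3]1[CH2:2][C:4](=O)[CH2:6]1`. The drawn molecule has a four-membered ring. The isopropoxy oxygen is bonded to C3, C4 is the carbonyl carbon, and the methylene carbons C2 and C6 each stand between those two.

B: Which bonds change?

A: C2-C3 breaks and C6-C4 breaks, so two ring bonds are lost. C2-C4 rises to a double bond. C3-C6 rises to a double bond.

B: Which atoms go into which product?

A: C2 and C4 leave as the ketene `[CH2:2]=[C:4]=O`, with the carbonyl oxygen still on C4. C3 and C6 leave as the alkene `[CH2:6]=[CH:3]OC(C)C`, with the isopropoxy group still on C3. Each product takes one of the two ring methylene carbons.

B: What is the step called as drawn?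

A: As drawn, from left to right, this step is a [2+2] cycloreversion of a cyclobutanone to a ketene and an alkene.

B: Where do the geometries come from?

A: The saddle point and the minima on both sides were optimised at B3LYP-D3(BJ)/def2-SVP. Every other level is a single point on those geometries.

B: Then three things are open. What does each level do to the barrier? How high is that barrier at each level? What lies between the two sides of the step?

A: Barriers are counted from the reactant at its lowest located minimum; unless something else is named they are given in electronic energy, in the gas phase, at B3LYP-D3(BJ)/def2-SVP.

B: Take the shifts before the barriers. What does the dispersion term do?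

A: At B3LYP-D3(BJ)/def2-SVP, in electronic energy, the D3(BJ) dispersion term moves the barrier, counted from the reactant at its lowest located minimum, by 0.7 kcal/mol, which counts as about the same.

B: And going to M06-2X/6-31G(d)?

A: Set against B3LYP-D3(BJ)/def2-SVP, M06-2X/6-31G(d)//B3LYP-D3(BJ)/def2-SVP raises the barrier, counted from the reactant at its lowest located minimum, by 8.4 kcal/mol, both in electronic energy in the gas phase.

B: And the remaining level?

A: Set against B3LYP-D3(BJ)/def2-SVP, PBE0-D3(BJ)/def2-TZVP//B3LYP-D3(BJ)/def2-SVP raises the barrier, counted from the reactant at its lowest located minimum, by 2.3 kcal/mol, both in electronic energy in the gas phase.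

B: Now the barriers themselves, level by level. How high is the saddle point?

A: On the geometries optimised at B3LYP-D3(BJ)/def2-SVP, the saddle point's and those of the minima on both sides, the barrier in electronic energy above the reactant at its lowest located minimum in the gas phase comes to 37.8 kcal/mol at B3LYP-D3(BJ)/def2-SVP, 38.5 kcal/mol at B3LYP/def2-SVP, 46.2 kcal/mol at M06-2X/6-31G(d) and 40.1 kcal/mol at PBE0-D3(BJ)/def2-TZVP.

B: Now the two sides of the step, the ring on one and the ketene and alkene on the other. What separates them, level by level?

A: The step as drawn comes with a 23.0 kcal/mol reaction energy in electronic energy between the separate, relaxed molecules of the two sides at B3LYP-D3(BJ)/def2-SVP in the gas phase. Next comes a 19.2 kcal/mol reaction energy in electronic energy between the separate, relaxed molecules of the two sides at B3LYP/def2-SVP//B3LYP-D3(BJ)/def2-SVP in the gas phase. The third entry is a 28.0 kcal/mol reaction energy in electronic energy between the separate, relaxed molecules of the two sides at M06-2X/6-31G(d)//B3LYP-D3(BJ)/def2-SVP in the gas phase. The calculation closes with a 26.9 kcal/mol reaction energy in electronic energy between the separate, relaxed molecules of the two sides at PBE0-D3(BJ)/def2-TZVP//B3LYP-D3(BJ)/def2-SVP in the gas phase.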